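For the step `CC(=O)C[S:1]C.C=C[CH2:8][Br:6]>>C=C[CH2:8][S@@+:1](C)CC(C)=O.[Br-:6]`, how high is the barrier and what does the transition state look like?

The forecaster reasoned that the allylic carbon C8 would be an easy carbon to attack, and that conjugation with the vinyl group should ease the change at that carbon. It reasoned that bromide should be an excellent leaving group. The forecaster expected the soft lone pairs on the sulfur to suit a soft carbon. The ketone group near the sulfur was thought to pull electron density inductively and weaken the nucleophile a little. The forecaster expected the small methyl group on sulfur and the open allyl carbon to offer no real obstacle. The forecaster inferred a single figure for the barrier from these effects, counted from the encounter complex. For the geometry, the forecaster pictured the bond to bromine clearly stretched at the saddle point and the new bond to sulfur still long. It concluded that the transition state should be central, since bond making and bond breaking were judged similar in extent.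

The drawn structures fix the bookkeeping of the atoms. S1 carries a methyl group and a methylene group that leads on to the ketone, and C8 carries Br6 and the vinyl group. S1-C8 forms and C8-Br6 breaks. The sulfur ends with three carbon substituents and a positive charge, and the bromine leaves as an anion.

The step drawn here, read from left to right, is a bimolecular alkylation of a sulfide by an alkyl halide to a sulfonium salt. Partner A is `C[S:1]CC(C)=O`, which bears S1, and partner B is `C=C[CH2:8][Br:6]`, which bears Br6 and C8.

The calculation can now take the questions one at a time, beginning with the geometry of the saddle point. Take the leaving bromide: the optimised structures have C8-Br6 measuring 2.02 Å at the reactant end of the path and C8-Br6 measuring 2.69 Å at the transition state. The forecast of 2.45 Å for C8-Br6 is 0.24 Å shorter than the calculated value. On the sulfur side, the path ends with S1-C8 measuring 1.86 Å at the product end of the path, and the saddle point has S1-C8 measuring 2.58 Å at the transition state. The forecast of 2.40 Å for S1-C8 is 0.18 Å shorter than the calculated value. The three reacting atoms span an angle S1-C8-Br6 of 160° at the transition state.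

The next question concerns the state of the two bonds at that point. Bond orders are Wiberg bond orders in the IAO basis and charges are IAO charges, at B3LYP-D3(BJ)/ma-def2-SVP (with p functions on hydrogen). The saddle point carries an S1-C8 bond order of 0.32 at the transition state and a C8-Br6 bond order of 0.33. S1-C8 stands at 34% of its change in bond order, and C8-Br6 stands at 65% of its change in bond order. Bond breaking has thus gone further than bond making, whereas the forecaster had judged the two similar in extent. On average the two forming and breaking bonds stand at 50% of their change in bond order. The blind forecast that the transition state would be central holds: the saddle point is central. Along the path S1-C8 lags behind C8-Br6, with a synchronicity of 0.68 at the transition state.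

Charge has moved between the partners by this point of the path. Partner A has given up 0.30 e of charge at the transition state, and partner B has taken up 0.30 e of charge at the transition state. Next come the frontier orbitals of the two separate molecules. The calculation places the HOMO of partner A at -6.5 eV at B3LYP-D3(BJ)/ma-def2-SVP (with p functions on hydrogen) and the LUMO of partner B at -1.4 eV at B3LYP-D3(BJ)/ma-def2-SVP (with p functions on hydrogen). The gap from the HOMO of partner B to the LUMO of partner A at B3LYP-D3(BJ)/ma-def2-SVP (with p functions on hydrogen), 6.2 eV, is larger than the gap from the HOMO of partner A to the LUMO of partner B at B3LYP-D3(BJ)/ma-def2-SVP (with p functions on hydrogen), 5.1 eV.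

That leaves the energies. Barriers are counted from the complex of the two partners; unless something else is named they are given in electronic energy, in a conductor-like polarizable continuum model of acetonitrile, at ωB97M-V/def2-TZVP//B3LYP-D3(BJ)/ma-def2-SVP (with p functions on hydrogen); the geometries were optimised in that medium too. A first look splits the climb into its parts. The electronic distortion energy of partner B at B3LYP-D3(BJ)/ma-def2-SVP (with p functions on hydrogen) in a conductor-like polarizable continuum model of acetonitrile, 17.8 kcal/mol, is larger than that of partner A, 0.1 kcal/mol. The calculation also finds an electronic interaction energy of -10.7 kcal/mol between the two distorted partners at the transition state at B3LYP-D3(BJ)/ma-def2-SVP (with p functions on hydrogen) in a conductor-like polarizable continuum model of acetonitrile. The medium enters this climb as well. Going from the gas phase to a conductor-like polarizable continuum model of acetonitrile at B3LYP-D3(BJ)/ma-def2-SVP (with p functions on hydrogen), both on the geometries optimised in a conductor-like polarizable continuum model of acetonitrile, in electronic energy, lowers the barrier, counted from the separated molecules, by 12.3 kcal/mol. Between the two ends of the path, the calculation gives a -5.6 kcal/mol reaction energy in electronic energy between the minima at the two ends of the path at ωB97M-V/def2-TZVP//B3LYP-D3(BJ)/ma-def2-SVP (with p functions on hydrogen) in a conductor-like polarizable continuum model of acetonitrile. The last question is the height of the barrier itself, and several functionals answer it. On the geometries optimised at B3LYP-D3(BJ)/ma-def2-SVP (with p functions on hydrogen), the saddle point's and those of the minima on both sides, the barrier in electronic energy above the complex of the two partners in a conductor-like polarizable continuum model of acetonitrile comes to 10.7 kcal/mol at B3LYP-D3(BJ)/ma-def2-SVP (with p functions on hydrogen), 11.2 kcal/mol at B3LYP-D3(BJ)/def2-TZVP, 18.6 kcal/mol at M06-2X/def2-TZVP, 18.5 kcal/mol at ωB97X-D/def2-TZVP and 18.8 kcal/mol at ωB97M-V/def2-TZVP. The blind forecast of 14.0 kcal/mol for the barrier in electronic energy above the complex of the two partners at ωB97M-V/def2-TZVP//B3LYP-D3(BJ)/ma-def2-SVP (with p functions on hydrogen) in a conductor-like polarizable continuum model of acetonitrile lies 4.8 kcal/mol under the calculated value.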